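`[N-:1]=[N+:4]=[O:8].CO[C:9](C)=[CH2:3]`

The question is how high the barrier of this step is, and which number that phrase refers to. C9 carries a methoxy group and a methyl group and is double-bonded to the methylene end C3. In the other partner, N4 stands between O8 and N1, with the positive formal charge on N4 and the negative one on N1. The step as drawn is `[N-:1]=[N+:4]=[O:8].CO[C:9](C)=[CH2:3]>>CO[C@:9]1(C)[N:1]=[N:4][O:8][CH2:3]1`. The new bonds are O8-C3 and N1-C9. C3-C9 drops to a single bond, and O8-N4 drops to a single bond. The product has a ring of five atoms: C3, C9, N1, N4 and O8.

The step drawn here, read from left to right, is a 1,3-dipolar cycloaddition of nitrous oxide to an alkene.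

The forecaster reasoned that this nitrogen-nitrogen-oxygen partner is a stable and sluggish dipole. It reasoned that the methoxy group on C9 pushes density onto C3. The forecaster concluded that this should ease the reaction, but that the reluctance of the dipole should still leave a hurdle. For the reaction energy, one would expect the exchange of two pi bonds for two sigma bonds to release energy. The forecaster thought that the weak nitrogen-oxygen bond and the azo linkage of the product should give part of that back. It also expected the dipole to give up stabilisation, with a net result still downhill.

The level is ωB97M-V/def2-TZVP//B3LYP-D3(BJ)/def2-SVP in the gas phase, the energies are given in electronic energy and a barrier is counted from the separated molecules, unless something else is named. For this saddle point the calculation yields a 34.7 kcal/mol barrier at ωB97M-V/def2-TZVP//B3LYP-D3(BJ)/def2-SVP in the gas phase, in electronic energy, above the separated molecules. The blind forecast of 24.0 kcal/mol for the barrier in electronic energy above the separated molecules at ωB97M-V/def2-TZVP//B3LYP-D3(BJ)/def2-SVP in the gas phase turned out 10.7 kcal/mol too low.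

Zero-point energy is the first term to enter, and it brings a 35.4 kcal/mol barrier at ωB97M-V/def2-TZVP//B3LYP-D3(BJ)/def2-SVP in the gas phase, in electronic energy with zero-point energy, above the separated molecules. The enthalpy of activation is the enthalpy difference between the transition state and the reactants, with zero-point and thermal energy included. Its value here is a 34.7 kcal/mol barrier at ωB97M-V/def2-TZVP//B3LYP-D3(BJ)/def2-SVP in the gas phase, in enthalpy, above the separated molecules. The next kind of energy yields a 46.3 kcal/mol barrier at ωB97M-V/def2-TZVP//B3LYP-D3(BJ)/def2-SVP in the gas phase, in free energy (harmonic, 1 atm), above the separated molecules. The treatment of the low modes then brings a 46.5 kcal/mol barrier at ωB97M-V/def2-TZVP//B3LYP-D3(BJ)/def2-SVP in the gas phase, in free energy (low modes after Grimme, 1 atm), above the separated molecules. The change of standard state leads to a 44.4 kcal/mol barrier at ωB97M-V/def2-TZVP//B3LYP-D3(BJ)/def2-SVP in the gas phase, in free energy (harmonic, 1 M), above the separated molecules. With both changes in place, the calculation arrives at a 44.6 kcal/mol barrier at ωB97M-V/def2-TZVP//B3LYP-D3(BJ)/def2-SVP in the gas phase, in free energy (low modes after Grimme, 1 M), above the separated molecules.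

The count can also start from the complex of the two partners. From that complex, the climb comes out as a 37.8 kcal/mol barrier at ωB97M-V/def2-TZVP//B3LYP-D3(BJ)/def2-SVP in the gas phase, in electronic energy, above the complex of the two partners. The same zero in free energy carries a 40.0 kcal/mol barrier at ωB97M-V/def2-TZVP//B3LYP-D3(BJ)/def2-SVP in the gas phase, in free energy (low modes after Grimme, 1 M), above the complex of the two partners.

The step ends in the ring. The path has a -5.5 kcal/mol reaction energy at ωB97M-V/def2-TZVP//B3LYP-D3(BJ)/def2-SVP in the gas phase, in electronic energy, between the minima at the two ends of the path. Its geometry method assigns a 1.1 kcal/mol reaction energy at B3LYP-D3(BJ)/def2-SVP in the gas phase, in electronic energy, between the minima at the two ends of the path. The step has a -8.6 kcal/mol reaction energy at ωB97M-V/def2-TZVP//B3LYP-D3(BJ)/def2-SVP in the gas phase, in electronic energy, between the separate, relaxed molecules of the two sides. The blind forecast of -18.0 kcal/mol for the reaction energy in electronic energy between the separate, relaxed molecules of the two sides at ωB97M-V/def2-TZVP//B3LYP-D3(BJ)/def2-SVP in the gas phase turned out 9.4 kcal/mol too low.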